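Start with what sits on and next to the reacting atoms, as drawn: `[CH:6]#[N+:9][O-:4].CC(=O)/[CH:1]=[CH:2]/C(C)C>>CC(=O)[C@H:1]1[CH:6]=[N:9][O:4][C@@H:2]1C(C)C`. The step drawn here, read from left to right, is a 1,3-dipolar cycloaddition of a nitrile oxide to an alkene.

The nitrile oxide is a chain of three heavy atoms: C6, N9 and O4. C6 carries one hydrogen and nothing else, so this end of the molecule has no substituent at all. C6 is triply bonded to N9, which carries the formal plus charge. O4 carries the formal minus charge and is bonded to N9 alone.

The alkene partner is an open chain with a trans double bond between C1 and C2. Each of these two carbons carries one hydrogen and one group. On C1 sits an acetyl group, its carbonyl carbon bonded directly to C1. On C2 sits an isopropyl group, attached through the carbon that bears its two methyl groups. The two ends of the double bond therefore carry different groups, a carbonyl carbon next to C1 and a saturated, branched carbon next to C2.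

The labels give the pairing: C6 bonds to the acetyl-bearing C1, and O4 bonds to the isopropyl-bearing C2. Two bonds form, C6-C1 and O4-C2. At the saddle point the reacting atoms form a ring of five atoms. C6-N9 is drawn as a triple bond in the nitrile oxide and as a double bond in the product, and C1-C2 drops to a single bond.

The product has a new five-membered ring and no formal charges. C6 keeps its hydrogen, C1 now bears the acetyl group and a bond to C6, and C2 bears the isopropyl group and a bond to O4. C1 and C2 are both drawn as stereocentres.

Geometries from B3LYP-D3(BJ)/def2-SVP; on them electronic energies in the gas phase, barriers from the separated molecules. -2.3 kcal/mol: by so much this step's barrier moves from M06-2X/def2-TZVP, 14.2 kcal/mol, to ωB97M-V/def2-TZVP, 11.9 kcal/mol. Its class, 1,453 steps computed alike, has a median of -3.1 kcal/mol for that change, with eight of ten from -3.7 kcal/mol to -2.2 kcal/mol: this step lies inside that span. The barrier at M06-2X/def2-TZVP with the class's median added came within 0.9 kcal/mol of the barrier at ωB97M-V/def2-TZVP in eight of ten or more of these steps: allow for as much on a next step of the class. Tried on this step: 11.1 kcal/mol expected, 11.9 kcal/mol found at ωB97M-V/def2-TZVP: off by 0.8 kcal/mol, inside the allowance.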